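In `COc1ccc(-[n:3]2[n:9][cH:2][n:6][n:7]2)cc1>>COc1ccc([N-:3][N+:9]#[CH:2])cc1.[N:6]#[N:7]` the bonds to be broken are C2-N6 and N3-N7. As drawn, from left to right, this step is a loss of dinitrogen from a 2-substituted tetrazole to a nitrile imine. The reactant is a five-membered ring of four nitrogens and one carbon, and it carries a phenyl ring with a methoxy group para to the point of attachment. Its ring atoms run N3, N9, C2, N6, N7, with N7 joined back to N3. N3 bears the aryl group, and C2 bears the one hydrogen of the ring. No atom of the reactant is drawn with a formal charge. Breaking the two bonds opens the ring at two places and gives two molecules. N6 and N7 make up the dinitrogen molecule, and N7-N6 is drawn there as a triple bond. The other product is an open chain: the aryl group on N3, then N9, then C2 with its hydrogen. In that chain N3 is drawn with a formal negative charge and N9 with a formal positive charge, and C2-N9 is drawn as a triple bond. No bond on the product side joins two atoms that stood apart in the reactant: each bonded pair there was already a pair of neighbours. Only the level of the energy changes: the geometries are those of B3LYP-D3(BJ)/def2-SVP; the comparison is of electronic energies in the gas phase; a reaction energy is the difference between the separate, relaxed molecules of the two sides. The reaction energy of this step is 19.0 kcal/mol at B3LYP/def2-SVP, 22.2 kcal/mol at B3LYP-D3(BJ)/def2-SVP: the reaction energy shifts by +3.2 kcal/mol. In this class, with 274 steps counted, shifts run from +2.9 kcal/mol to +4.3 kcal/mol in eight cases of ten, with a median of +3.6 kcal/mol; among those counted, this step lies inside that span. Given a further step of the class, add 3.6 kcal/mol to the value at B3LYP/def2-SVP, and the result estimates its reaction energy at B3LYP-D3(BJ)/def2-SVP; the margin is 0.7 kcal/mol, that span's farthest reach from its median; that margin is on the change of level alone. Applied to this step, the rule turns 19.0 kcal/mol into 22.6 kcal/mol (plus 3.6 kcal/mol), where B3LYP-D3(BJ)/def2-SVP gives 22.2 kcal/mol, a gap of 0.4 kcal/mol, inside the margin.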